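Let me read the drawing. The chloro member is `Cl[C:4]1=[CH:5][CH:6]=[CH:9]C1.CCC[CH:2]=[O:8]>>CCC[C@H:2]1[C@@H:9]2C[C@@:4](Cl)([CH:5]=[CH:6]2)[O:8]1`. Chlorine sits on C4, one end of the diene. C5 and C6 are the inner carbons, and C9 is the other end, carrying a hydrogen and no group. In butanal, C2 is the carbonyl carbon with its propyl chain, and O8 is its oxygen. The ethyl member starts from `CC[C:4]1=[CH:5][CH:6]=[CH:9]C1` and the same butanal. An ethyl group stands on C4 where the chlorine stood. Nothing else differs. The change sits directly on an atom that gains a bond.

Now the bonds. C9-C2 forms and C4-O8 forms. C2-O8 drops to a single bond. C4-C5 and C6-C9 drop to single bonds, and C5-C6 rises to a double bond. The chloro product is `CCC[C@@H:2]1[O:8][C@:4]2(Cl)[CH:5]=[CH:6][C@H:9]1C2`, with chlorine and O8 both on C4.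

What would a chemist make of that from the structures alone? The forecaster reasoned that the diene's occupied orbitals would push into the empty orbital of the carbonyl. It reasoned that ethyl would raise those orbitals. The forecaster thought that chlorine would pull electron density inductively and make the diene a poorer donor. It expected the lone pairs of chlorine to give back only part of that. The forecaster also judged that a carbon bearing both chlorine and oxygen would be less stabilized than a tertiary ether carbon with an alkyl group. It expected the ethyl member to have the lower barrier, and it guessed a size for the gap.

Unless the sentence names something else, read every energy as electronic energy at ωB97M-V/def2-TZVP on geometries from B3LYP-D3(BJ)/def2-SVP in the gas phase and every barrier as measured from the separated molecules. The blind forecast that the ethyl member would have the lower barrier holds: the barrier in electronic energy above the separated molecules at ωB97M-V/def2-TZVP//B3LYP-D3(BJ)/def2-SVP in the gas phase for the ethyl member, 18.5 kcal/mol, is lower than that for the chloro member, 20.9 kcal/mol. As for the size, the blind forecast of 3.0 kcal/mol for the gap by which the ethyl member would lie below the other, both barriers taken in electronic energy above the separated molecules at ωB97M-V/def2-TZVP//B3LYP-D3(BJ)/def2-SVP in the gas phase, came out 0.6 kcal/mol too large, which counts as a hit. In the calculation, the barrier in electronic energy above the separated molecules at ωB97M-V/def2-TZVP//B3LYP-D3(BJ)/def2-SVP in the gas phase of the chloro member lies 2.4 kcal/mol above that of the ethyl member.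

I go to the transition states, one member at a time. By bond order is meant the Wiberg bond order in the IAO basis, by charge the IAO charge, at B3LYP-D3(BJ)/def2-SVP. The group stands on C4. The bond to ask about next is C4-O8. The other new bond is C9-C2. At the transition state of the chloro member, C4-O8 is less advanced than C9-C2. C9-C2 is further along than C4-O8 at the transition state of the ethyl member. I set the two members side by side on those bonds and on the atoms around them. The two members are about the same in the share of its change in bond order that C9-C2 has made, the share of its change in bond order that C4-O8 has made, the charge on C9, the charge on C2 and the charge on O8, all at the transition state. Then the place along the path: the transition state is central in both members.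

Now what differs. C4 carries the changed group, and I look at its charge. The charge on C4 at the transition state of the ethyl member, 0.16 e, is more positive than that at the transition state of the chloro member, 0.11 e.

I go on to where the step ends. The reaction energy in electronic energy between the separate, relaxed molecules of the two sides at ωB97M-V/def2-TZVP//B3LYP-D3(BJ)/def2-SVP in the gas phase for the ethyl member, -13.2 kcal/mol, and that for the chloro member, -12.3 kcal/mol, are about the same. I close on a second pair of barriers. The barrier in electronic energy above the separated molecules at B3LYP-D3(BJ)/def2-SVP in the gas phase for the ethyl member, 15.5 kcal/mol, is lower than that for the chloro member, 18.1 kcal/mol.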